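`N#Cc1ccc(/[CH:8]=[CH:7]/[CH2:1][N:6]=[N+:5]=[N-:4])cc1`

On the left side of the drawing, the aryl ring with its cyano group sits on C8, one end of a carbon-carbon double bond, and the azide group sits on C1, the methylene carbon joined to the other end of that double bond, C7: `N#Cc1ccc(/[CH:8]=[CH:7]/[CH2:1][N:6]=[N+:5]=[N-:4])cc1>>N#Cc1ccc([C@H:8]([CH:7]=[CH2:1])[N:4]=[N+:5]=[N-:6])cc1`. As drawn, from left to right, this step is a [3,3]-sigmatropic shift of an allylic azide (Winstein rearrangement).

The reactant is a primary azide with an E double bond. N6 is the azide nitrogen bonded to C1, N5 is the central nitrogen, and N4 is the free end. The six atoms N4, N5, N6, C1, C7 and C8 form an open chain, and its two ends are the atoms that become bonded. The product is an isomer of the reactant: a secondary, benzylic azide with a terminal vinyl group, whose methylene end is C1.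

One bond forms and one breaks. The new bond is N4-C8, and the bond that is lost is N6-C1. In the same step, C7-C8 drops to a single bond and C1-C7 rises to a double bond. The formal negative charge drawn on N4 in the reactant stands on N6 in the product. C8 is a stereocentre in the product, drawn with one configuration, and the reactant has no stereocentre.

The class is one in which one molecule becomes another; everything here is at B3LYP-D3(BJ)/def2-SVP in the gas phase, the geometries and harmonic frequencies too; a reaction energy here is the product side's energy less the reactant side's, taken between the reactant and the product, each at its lowest located minimum. In electronic energy the reaction energy is 4.4 kcal/mol, with zero-point energy 3.8 kcal/mol: this step's correction comes to -0.6 kcal/mol. Every vibration keeps some energy even at absolute zero, its zero-point energy; the number of molecules stays the same, so no free motion is traded for vibration: the correction comes from vibrations that have grown stiffer or softer. For the 14,077 computed steps of whatever class in which one molecule becomes another, the largest with 26 non-hydrogen atoms, the median of the corrections is 0.0 kcal/mol and four in five fall between -0.9 kcal/mol and +1.8 kcal/mol; for any such step of a class not counted here the electronic reaction energy stands as the estimate; margin 1.8 kcal/mol. The 108 steps counted for this class have their median correction at -0.5 kcal/mol, and four in five of the corrections lie between -0.9 kcal/mol and -0.3 kcal/mol; this step lies inside that range. To estimate the reaction energy with zero-point energy of a further step of this class, take 0.5 kcal/mol off its electronic reaction energy and allow 0.4 kcal/mol (how far that range reaches from its median); a margin here is on the correction alone, not on the reaction energy's own accuracy. Here the rule by the count of molecules leaves 4.4 kcal/mol as it stands, and the calculation gives 3.8 kcal/mol: a gap of 0.6 kcal/mol, inside that rule's margin of 1.8 kcal/mol. The class's rule, worked likewise: 4.4 kcal/mol less 0.5 kcal/mol gives 3.9 kcal/mol, 0.1 kcal/mol from the computed 3.8 kcal/mol, inside the class's margin of 0.4 kcal/mol; of the two the class's rule lands nearer.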